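The bonds to be made and those to be broken, named by their labels, are read from the drawn reaction: `C=C[C:6]#[N+:7][O-:8].FC(F)(F)/[N:2]=[CH:1]/c1ccccc1>>C=C[C:6]1=[N:7][O:8][C@H:1](c2ccccc2)[N:2]1C(F)(F)F`. The step drawn here, read from left to right, is a 1,3-dipolar cycloaddition of a nitrile oxide to an imine.

The left side holds two molecules. The nitrile oxide `C=C[C:6]#[N+:7][O-:8]` has a triple bond between C6 and N7, a positive formal charge on N7 and a negative formal charge on O8, and C6 bears a vinyl group. C6 and O8 are the two ends of the three-atom unit of this molecule, with N7 in its middle. The imine `FC(F)(F)/[N:2]=[CH:1]/c1ccccc1` has a double bond between N2 and C1. N2 bears a trifluoromethyl group, C1 bears a hydrogen atom and a phenyl group, and the trifluoromethyl and phenyl groups are drawn trans across N2-C1. The right side holds one molecule, `C=C[C:6]1=[N:7][O:8][C@H:1](c2ccccc2)[N:2]1C(F)(F)F`. Two bonds form: the new bond C6-N2 joins the carbon end of the nitrile oxide to the imine nitrogen, and the new bond O8-C1 joins its oxygen end to the imine carbon. The drawing shows one bond of each multiple bond as lost: C6-N7, a triple bond on the left, stands as a double bond on the right, and N2-C1 drops to a single bond. The product carries no formal charge on N7 or O8. A ring of five atoms closes, made up of O8, N7, C6, N2 and C1. C1, a doubly bonded carbon in the imine, has four single bonds in the product and is a stereocentre there, drawn with one configuration.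

Throughout this class two molecules become one; for both reaction energies the reactant side's energy is taken off the product side's: a difference between the separate, relaxed molecules of the two sides; the level is B3LYP-D3(BJ)/def2-SVP in the gas phase, for geometries and harmonic frequencies too. This step has an electronic reaction energy of -31.5 kcal/mol; with zero-point energy it stands at -28.0 kcal/mol: a correction of +3.5 kcal/mol. The correction is a change in zero-point energy, the energy that every vibration keeps even at absolute zero: two molecules end as one, so free motion has turned into further vibrations, and the product side holds more zero-point energy. Leaving the class aside and counting all 22,029 computed steps in which two molecules become one, none larger than 28 non-hydrogen atoms, the median correction is +4.5 kcal/mol, four in five from +3.4 kcal/mol to +5.6 kcal/mol; where no class is known, add 4.5 kcal/mol to the electronic reaction energy and keep a margin of 1.1 kcal/mol. That margin comes from the classes counted, most of them cycloadditions, and holds less often outside them. The 74 steps counted for this class have their median correction at +4.1 kcal/mol, and four in five of the corrections lie between +3.5 kcal/mol and +5.0 kcal/mol; this step's own correction lies at the lower end of that range. To estimate the reaction energy with zero-point energy of a further step of this class, add 4.1 kcal/mol to its electronic reaction energy and allow 0.9 kcal/mol, as far as that range reaches from the median; a margin here is on the correction alone, not on the reaction energy's own accuracy. The coarser rule, worked on this step, gives -27.0 kcal/mol where the calculation has -28.0 kcal/mol: 1.0 kcal/mol apart, inside the coarser rule's margin of 1.1 kcal/mol. Worked with the class's median, -31.5 kcal/mol plus 4.1 kcal/mol comes to -27.4 kcal/mol, 0.6 kcal/mol from the computed -28.0 kcal/mol, inside the class's margin of 0.9 kcal/mol; of the two the class's rule lands nearer.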